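`Fc1cc[c:6]([C:4](=[O:7])[N-:5][Cl:2])cc1`

Start at the nitrogen. N5 carries a formal negative charge and a chlorine, Cl2, and it is bonded to the carbonyl carbon C4, which holds the oxygen O7 by a double bond. The other neighbour of C4 is C6, a carbon of a benzene ring with a fluorine in the para position. The reaction as drawn is `Fc1cc[c:6]([C:4](=[O:7])[N-:5][Cl:2])cc1>>Fc1cc[c:6]([N:5]=[C:4]=[O:7])cc1.[Cl-:2]`.

The step drawn here, read from left to right, is a Hofmann rearrangement of an N-haloamide anion to an isocyanate and a halide ion.

Reading the two sides against each other, C6-N5 forms, C6-C4 breaks and N5-Cl2 breaks, with the chlorine leaving as chloride. C4-N5 rises to a double bond in the product.

How hard should that be, judging from the structures alone? The forecaster pictured C6 sliding from C4 to N5 in one motion as chloride departs. The forecaster reasoned that the aryl ring should be a good migrating group, able to feed electrons into the nitrogen as chloride leaves. The forecaster judged that the para fluorine should neither help nor hinder the shift strongly. The anionic nitrogen and the weak nitrogen-chlorine bond should make the loss of chloride easy, and the surrounding medium should ease it further by stabilising the departing charge.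

The forecaster expected the whole step to run clearly downhill. It reasoned that a weak nitrogen-chlorine bond and a carbon-carbon single bond would be traded for a carbon-nitrogen single bond and a stable isocyanate with a strong carbon-nitrogen double bond. The released chloride should also be stabilised well by the medium.

Now to the climb itself, and a word on the count comes ahead of any energy: the level is ωB97M-V/def2-TZVP//B3LYP-D3(BJ)/ma-def2-SVP (with p functions on hydrogen) in a conductor-like polarizable continuum model of water and the energies are given in electronic energy, unless something else is named; a barrier is counted from the reactant at its lowest located minimum; the geometries were optimised in that medium too. For this step the calculation finds a barrier in electronic energy above the reactant at its lowest located minimum at ωB97M-V/def2-TZVP//B3LYP-D3(BJ)/ma-def2-SVP (with p functions on hydrogen) in a conductor-like polarizable continuum model of water that comes to 22.2 kcal/mol. The blind forecast of 23.0 kcal/mol for the barrier in electronic energy above the reactant at its lowest located minimum at ωB97M-V/def2-TZVP//B3LYP-D3(BJ)/ma-def2-SVP (with p functions on hydrogen) in a conductor-like polarizable continuum model of water lies 0.8 kcal/mol over the calculated value and counts as a hit.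

Where the count starts is the next thing to fix. A second starting point is the minimum at the reactant end of the path, which gives a barrier in electronic energy above the minimum at the reactant end of the path at ωB97M-V/def2-TZVP//B3LYP-D3(BJ)/ma-def2-SVP (with p functions on hydrogen) in a conductor-like polarizable continuum model of water that comes to 22.2 kcal/mol.

Next the structures stay as they are and the method for the energy changes. The barrier in electronic energy above the reactant at its lowest located minimum in a conductor-like polarizable continuum model of water, always with the saddle point and the minima on both sides as optimised at B3LYP-D3(BJ)/ma-def2-SVP (with p functions on hydrogen), comes to 14.6 kcal/mol at B3LYP-D3(BJ)/ma-def2-SVP (with p functions on hydrogen), 16.6 kcal/mol at B3LYP-D3(BJ)/def2-TZVP, 19.8 kcal/mol at PBE0-D3(BJ)/def2-TZVP and 22.2 kcal/mol at ωB97M-V/def2-TZVP.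

The surrounding medium comes last. Going from the gas phase to a conductor-like polarizable continuum model of dichloromethane at B3LYP-D3(BJ)/ma-def2-SVP (with p functions on hydrogen), both on the geometries optimised in a conductor-like polarizable continuum model of water, in electronic energy, lowers the barrier, counted from the reactant at its lowest located minimum, by 7.4 kcal/mol. Next, going from the gas phase to a conductor-like polarizable continuum model of acetonitrile at B3LYP-D3(BJ)/ma-def2-SVP (with p functions on hydrogen), both on the geometries optimised in a conductor-like polarizable continuum model of water, in electronic energy, lowers the barrier, counted from the reactant at its lowest located minimum, by 8.6 kcal/mol. And last, going from the gas phase to a conductor-like polarizable continuum model of water at B3LYP-D3(BJ)/ma-def2-SVP (with p functions on hydrogen), both on the geometries optimised in a conductor-like polarizable continuum model of water, in electronic energy, lowers the barrier, counted from the reactant at its lowest located minimum, by 8.8 kcal/mol.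

Where does the step lead? The path ends with a -36.6 kcal/mol reaction energy in electronic energy between the minima at the two ends of the path at ωB97M-V/def2-TZVP//B3LYP-D3(BJ)/ma-def2-SVP (with p functions on hydrogen) in a conductor-like polarizable continuum model of water. It also shows a -45.6 kcal/mol reaction energy in electronic energy between the minima at the two ends of the path at B3LYP-D3(BJ)/ma-def2-SVP (with p functions on hydrogen) in a conductor-like polarizable continuum model of water. The calculation adds a -34.3 kcal/mol reaction energy in electronic energy between the separate, relaxed molecules of the two sides at ωB97M-V/def2-TZVP//B3LYP-D3(BJ)/ma-def2-SVP (with p functions on hydrogen) in a conductor-like polarizable continuum model of water. The blind forecast of -40.0 kcal/mol for the reaction energy in electronic energy between the separate, relaxed molecules of the two sides at ωB97M-V/def2-TZVP//B3LYP-D3(BJ)/ma-def2-SVP (with p functions on hydrogen) in a conductor-like polarizable continuum model of water lies 5.7 kcal/mol under the calculated value.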